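In `CS[c:8]1[cH:2][cH:7][cH:4]o1` a five-membered ring holds one oxygen and four carbons. C8 and C4 are the two carbons bonded to that ring oxygen. C8 carries a methylthio group, C4 a hydrogen. C2 and C7 are the two remaining ring carbons, C2 next to C8 and C7 next to C4. The partner `C[N:1]=[O:6]` is a nitrogen-oxygen double bond, N1-O6, with a methyl group on N1. The whole step, with its labels, is `CS[c:8]1o[cH:4][cH:7][cH:2]1.C[N:1]=[O:6]>>CS[C@@:8]12O[C@@H:4]([CH:7]=[CH:2]1)[O:6][N:1]2C`.

The product `CS[C@@:8]12[CH:2]=[CH:7][C@@H:4]([O:6][N:1]1C)O2` shows what has to happen. Two new bonds appear: C8-N1 forms at the carbon that bears sulfur, and C4-O6 forms at the carbon that bears hydrogen. Within the former furan ring, C8-C2 drops to a single bond, C7-C4 drops to a single bond, and C2-C7 rises to a double bond. N1-O6 drops to a single bond and stays in the product as a link between the two new bonds. The ring oxygen becomes a bridge between C8 and C4, so the product is bicyclic. At the saddle point the reacting atoms C8, C2, C7, C4, O6 and N1 form a ring of six atoms, and the approach is exo.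

The saddle point and the minima on both sides were optimised at B3LYP-D3(BJ)/def2-SVP in the gas phase; every other level enters as a single point on those geometries. How high is the barrier of this step, and by how much does the number depend on the level named with it? On the convention for the energies, what follows is electronic energy at B3LYP-D3(BJ)/def2-SVP in the gas phase wherever nothing else is named, with each barrier counted from the separated molecules.

The shifts come before the barriers themselves. With the same basis set and the dispersion term left out, set against B3LYP-D3(BJ)/def2-SVP, B3LYP/def2-SVP//B3LYP-D3(BJ)/def2-SVP raises the barrier, counted from the separated molecules, by 7.5 kcal/mol, both in electronic energy in the gas phase. With the dispersion term kept and the basis set changed, set against B3LYP-D3(BJ)/def2-SVP, B3LYP-D3(BJ)/def2-TZVP//B3LYP-D3(BJ)/def2-SVP raises the barrier, counted from the separated molecules, by 5.2 kcal/mol, both in electronic energy in the gas phase. Two further levels remain. For the next of them, set against B3LYP-D3(BJ)/def2-SVP, M06-2X/6-311+G(d,p)//B3LYP-D3(BJ)/def2-SVP raises the barrier, counted from the separated molecules, by 4.2 kcal/mol, both in electronic energy in the gas phase. For the one after that, set against B3LYP-D3(BJ)/def2-SVP, PBE0-D3(BJ)/def2-TZVP//B3LYP-D3(BJ)/def2-SVP raises the barrier, counted from the separated molecules, by 1.5 kcal/mol, both in electronic energy in the gas phase.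

Now the barriers in the same order of levels: with the saddle point and the minima on both sides kept as optimised at B3LYP-D3(BJ)/def2-SVP, the barrier in electronic energy above the separated molecules in the gas phase comes to 18.3 kcal/mol at B3LYP-D3(BJ)/def2-SVP, 25.8 kcal/mol at B3LYP/def2-SVP, 23.5 kcal/mol at B3LYP-D3(BJ)/def2-TZVP, 22.5 kcal/mol at M06-2X/6-311+G(d,p) and 19.9 kcal/mol at PBE0-D3(BJ)/def2-TZVP.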